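Which bonds change, and between which atoms, in the step `C=[C:5]1[O:1][C:2](=O)[C@:8]1(C)c1ccoc1>>C=[C:5]=[O:1].C[C:8](c1ccoc1)=[C:2]=O`, and how high is its barrier?

C8 carries a methyl group and a furan ring, joined through a ring carbon that has no bond to the furan oxygen. C8 is also bonded to C2 and to C5, which gives it four different substituents, and it is drawn with a defined configuration. C2 is the carbonyl carbon of the lactone: it bears a doubly bonded oxygen outside the ring and is bonded to O1 and C8. C5 bears a methylene group through a double bond outside the ring and is likewise bonded to O1 and C8. O1 is the ring oxygen, bonded to C2 and C5 alone. The reactant `C=[C:5]1[O:1][C:2](=O)[C@:8]1(C)c1ccoc1` holds a four-membered ring of C5, O1, C2 and C8.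

As drawn, from left to right, this step is a [2+2] cycloreversion of a 4-alkylidene beta-lactone to two ketenes.

All four ring bonds take part. C8-C5 breaks and C2-O1 breaks: these are opposite sides of the ring, and they share no atom. The two remaining sides stay as links between their atoms, and in the same step C8-C2 rises to a double bond and O1-C5 rises to a double bond. The methylene group stays on C5, the outer oxygen on C2, and the methyl group and the furan ring on C8. What is new is a pair of ketenes: in `C=[C:5]=[O:1]`, C5 bears the methylene group and a double bond to O1, and in `C[C:8](=[C:2]=O)c1ccoc1`, C8 bears the methyl group, the furan ring and a double bond to C2.

Both barriers count from the reactant at its lowest located minimum, at B3LYP-D3(BJ)/def2-SVP in the gas phase, with geometries and harmonic frequencies of that level; in this class one molecule passes through the saddle point.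

Zero-point energy is what a molecule's vibrations keep at absolute zero; a barrier takes in its change from starting point to saddle point.

The barrier goes from 46.9 kcal/mol in electronic energy to 44.3 kcal/mol with zero-point energy: by -2.6 kcal/mol.

Over 55 counted reactions of the class: a median of -2.8 kcal/mol, -3.1 kcal/mol to -2.6 kcal/mol for four in five.

For a further reaction of the class: its electronic barrier less 2.8 kcal/mol, margin 0.3 kcal/mol: enough in at least four of five counted reactions.

What the median correction gives here, 44.1 kcal/mol, misses the computed 44.3 kcal/mol by 0.2 kcal/mol: inside the margin.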